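In `[CH2:7]=[O+:9][O-:2].CC(C)O[CH:6]=[CH2:5]>>CC(C)O[C@@H:6]1[CH2:7][O:9][O:2][CH2:5]1` two bonds have to be made, C7-C6 and O2-C5, and no bond breaks. The step drawn here, read from left to right, is a 1,3-dipolar cycloaddition of a carbonyl oxide to an alkene. Two other bonds change their drawn order: C7-O9 drops to a single bond, and C6-C5 drops to a single bond. The carbonyl oxide is `[CH2:7]=[O+:9][O-:2]`, formaldehyde oxide, a chain of the three heavy atoms C7, O9 and O2. C7 is a methylene carbon that carries two hydrogen atoms and no other group. It is joined by a double bond to O9, which bears the formal positive charge. O2 is the terminal oxygen; it bears the formal negative charge and is joined to O9 by a single bond. The alkene is `CC(C)O[CH:6]=[CH2:5]`, isopropyl vinyl ether, and its double bond joins C6 and C5. C6 carries one hydrogen atom and the isopropoxy group, attached through the ether oxygen. Next to that oxygen stands the branching carbon of the isopropyl group, with its two methyl groups. C5 is a terminal methylene carbon with two hydrogen atoms and no substituent. The two ends of the alkene differ as drawn, and so do the two ends of the carbonyl oxide. The drawn reaction pairs them in one particular way: the carbon end C7 goes to the substituted carbon C6, and the oxygen end O2 goes to the methylene carbon C5. The product is `CC(C)O[C@@H:6]1[CH2:7][O:9][O:2][CH2:5]1`. It holds a five-membered ring of three carbon atoms and two adjacent oxygen atoms, a cyclic peroxide. Going round the ring, the atoms run C6, C7, O9, O2 and C5, with C5 bonded to C6. C7 and C5 are now both methylene groups, each standing between C6 and an oxygen atom. O9 and O2 stay bonded to one another, and the isopropoxy group stays on C6. The product is drawn with no formal charges. The transition state of this step has the exo shape. Counted from the complex of the two partners, the energies are electronic, at B3LYP-D3(BJ)/def2-SVP in the gas phase; how far a bond has come is measured by the share made of its change in Wiberg bond order from end to end of the path. This step's barrier is 4.3 kcal/mol and its reaction energy -52.2 kcal/mol. The saddle point has C7-C6 at 2.30 Å (bond order 0.28) and O2-C5 at 2.26 Å (bond order 0.26). 26%: so far, on the mean, the two forming bonds have come at the saddle point; over 66 steps of the class, computed alike, the median is 21%, and the middle eight tenths run from 17% to 27%: this step lies at the upper edge of that span, within a point of its end. These steps split at their median reaction energy, -52.5 kcal/mol: the more downhill half has its saddle points at a median of 20%, the other half at 25%: in this class the bonds have come less far at the saddle points of the more downhill steps; this step is of the less downhill half. Its class beside two others computed alike, in the order of their median reaction energies; each gives that median and the median of how far the bonds have come at the saddle points: this step's own class, 66 steps: -52.5 kcal/mol, 21%; 32 steps of the kind a 1,3-dipolar cycloaddition of a nitrone to a thiocarbonyl group: -15.2 kcal/mol, 34%; 60 steps of the kind a four-centre elimination of a hydrogen halide: +14.1 kcal/mol, 50%. Within 6 points of the median of this step's class: there lie eight of ten or more of its steps, and so much a next step of the class has to allow for; less far the more downhill that next step is.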